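A forecaster looking at `C1C2(CCN(c3[nH:3][c:6](=[O:2])cc(n3)Cc3c(F)cccc3F)C1)OCCO2.C[OH:4]>>C1OC2(CCN(CC2)c2[n:3][c:6]([OH:2])cc(n2)Cc2c(cccc2F)F)OC1.C[OH:4]` would think at once of a single methanol bridging N3 and O2. The drawing shows a proton shift from a nitrogen to the oxygen of the carbonyl group beside it, with methanol carrying the proton. The forecaster was given the structures, the changing bonds, the method and the questions, and no number. O4 should accept H3 from N3, while H4 should go to O2. The two transfers should be concerted, with one saddle point for both. The forecaster reasoned that direct transfer across the amide unit would be costly. It reasoned that the bridge would remove that cost and give a lower barrier. Both contacts of the bridge should be compressed at the transition state, and the charge-separated character should cost energy in the gas phase. The forecaster reasoned that the amino substituent would donate electrons, and that this would help the transfer slightly. The remote difluorobenzyl and ketal groups should have little effect.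

The forecaster expected a moderately asynchronous transition state. It reasoned that the carbonyl oxygen would be a strong acceptor and methanol a weak acid, yet oxygen-to-oxygen transfer would be easy. H4 should be nearly shared and somewhat closer to O2. H3 should sit between N3 and O4, and the new bond to O4 should be a little longer.

Now the energies. OrbMol v2 (a neural network potential) produced both geometries and energies. The potential approximates ωB97M-V with def2-TZVPD. Electronic energies were corrected by a small network trained on like steps at the potential's target DFT level. The scale is gas-phase electronic energy, from the complex of the two partners. The calculation returns a 14.3 kcal/mol barrier. The blind forecast of 14.0 kcal/mol for the barrier turned out 0.3 kcal/mol too low. The step carries a reaction energy of 0.9 kcal/mol from the first minimum to the last, the products lying together as one complex. The barrier starts from a single arrangement and conformer of the partners, and a lower one is not ruled out.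

Now the geometry. Of the bonds that break, the computed structures have an N3-H3 separation of 1.02 Å at the path's start and H4-O4 measuring 0.98 Å at the reactant end. Next comes N3-H3 measuring 1.25 Å at the transition state, with an H4-O4 length of 1.22 Å at the transition state. GFN2-xTB provided the Wiberg bond orders. The saddle point carries an N3-H3 bond order of 0.46 at the transition state and an H4-O4 bond order of 0.41. The bonds that form show an O2-H4 bond order of 0.43 and an H3-O4 bond order of 0.41. Beside them stands an O2-C6 bond order of 1.34.

For the lengths of the bonds that form, the optimised structures give O2-H4 of length 0.98 Å at the path's end, against O2-H4 measuring 1.21 Å in the transition structure. The forecast of 1.15 Å for O2-H4 turned out 0.06 Å too short. The other new bond has H3-O4 of length 0.98 Å at the path's product end, against H3-O4 measuring 1.25 Å in the transition structure. The forecast of 1.25 Å for H3-O4 was right to the printed digit. The electronic energies include no zero-point energy, and a hydrogen moves in this step.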